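The drawing to work from is `FC(F)(F)[S@:1]([S:3][CH3:8])=[O:7]>>[CH2:8]=[S:3].FC(F)(F)[S:1][OH:7]`. On the left, S1 carries a trifluoromethyl group and the oxygen O7, and it is bonded to S3, which in turn carries the methyl carbon C8 with its hydrogen H8. On the right stand two molecules, `[CH2:8]=[S:3]` and `[OH:7][S:1]C(F)(F)F`. The H8-O7 bond forms, the H8-C8 bond breaks and the S3-S1 bond breaks; C8-S3 rises to a double bond and S1-O7 drops to a single bond. At the transition state the reacting atoms form a ring of five atoms. The step drawn here, read from left to right, is a syn elimination of a thiosulfinate over five centres, giving a thiocarbonyl compound and a sulfenic acid.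

How hard should that be? The forecaster reasoned that the trifluoromethyl group would make O7 a weaker internal base. It expected that to raise the barrier. The forecaster reasoned that the weak S3-S1 bond would be easy to cleave, and that should lower the barrier. It thought the unactivated methyl hydrogen would add a cost of its own. The forecaster expected these effects to cancel roughly. For the overall balance, the forecaster reasoned that the new H8-O7 bond would be strong and the lost S3-S1 bond weak. It reasoned that the lost H8-C8 bond would be repaid only by a weak pi bond between carbon and sulfur. It expected the balance to be uphill.

Now for numbers. For what comes next, unless something else is named, an energy here is an electronic energy at ωB97M-V/def2-TZVP on geometries from B3LYP-D3(BJ)/def2-SVP in the gas phase, and a barrier is counted from the reactant at its lowest located minimum. The calculation finds a barrier of 29.4 kcal/mol in electronic energy above the reactant at its lowest located minimum at ωB97M-V/def2-TZVP//B3LYP-D3(BJ)/def2-SVP in the gas phase. The blind forecast of 31.0 kcal/mol for the barrier in electronic energy above the reactant at its lowest located minimum at ωB97M-V/def2-TZVP//B3LYP-D3(BJ)/def2-SVP in the gas phase lies 1.6 kcal/mol over the calculated value and counts as a hit.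

A chemist planning a reaction may meet this saddle point quoted in other currencies. With zero-point energy included, the step has a barrier of 26.0 kcal/mol in electronic energy with zero-point energy above the reactant at its lowest located minimum at ωB97M-V/def2-TZVP//B3LYP-D3(BJ)/def2-SVP in the gas phase. Enthalpy comes next, as a barrier of 25.5 kcal/mol in enthalpy above the reactant at its lowest located minimum at ωB97M-V/def2-TZVP//B3LYP-D3(BJ)/def2-SVP in the gas phase. Free energy then appears as a barrier of 26.3 kcal/mol in free energy (harmonic, 1 atm) above the reactant at its lowest located minimum at ωB97M-V/def2-TZVP//B3LYP-D3(BJ)/def2-SVP in the gas phase. With the low modes treated after Grimme, the step has a barrier of 26.3 kcal/mol in free energy (low modes after Grimme, 1 atm) above the reactant at its lowest located minimum at ωB97M-V/def2-TZVP//B3LYP-D3(BJ)/def2-SVP in the gas phase. A standard state is the reference to which a free energy is referred, a set pressure for a gas or a set molarity for a dissolved substance. On the molar footing, the step has a barrier of 26.3 kcal/mol in free energy (harmonic, 1 M) above the reactant at its lowest located minimum at ωB97M-V/def2-TZVP//B3LYP-D3(BJ)/def2-SVP in the gas phase. Grimme's treatment on that same footing gives a barrier of 26.3 kcal/mol in free energy (low modes after Grimme, 1 M) above the reactant at its lowest located minimum at ωB97M-V/def2-TZVP//B3LYP-D3(BJ)/def2-SVP in the gas phase.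

Then there is the zero of the count. The minimum at the reactant end of the path is a starting point of its own, and from it the step has a barrier of 29.4 kcal/mol in electronic energy above the minimum at the reactant end of the path at ωB97M-V/def2-TZVP//B3LYP-D3(BJ)/def2-SVP in the gas phase.

Last comes where the step leads. The step has a reaction energy in electronic energy between the minima at the two ends of the path at B3LYP-D3(BJ)/def2-SVP in the gas phase that comes to 10.5 kcal/mol. It also has a reaction energy in electronic energy between the minima at the two ends of the path at ωB97M-V/def2-TZVP//B3LYP-D3(BJ)/def2-SVP in the gas phase that comes to 19.1 kcal/mol. The products show a reaction energy in electronic energy between the separate, relaxed molecules of the two sides at ωB97M-V/def2-TZVP//B3LYP-D3(BJ)/def2-SVP in the gas phase that comes to 21.4 kcal/mol. On the reaction energy, the blind forecast of 12.0 kcal/mol for the reaction energy in electronic energy between the separate, relaxed molecules of the two sides at ωB97M-V/def2-TZVP//B3LYP-D3(BJ)/def2-SVP in the gas phase lies 9.4 kcal/mol under the calculated value.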